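The forecaster in this case saw the structures, the bonds that change, the level of theory, the medium and what was asked; it saw no number of the calculation. The step as drawn is `CC[C@H:3]([CH:9]=[CH2:4])[O:6][C:5](C(Cl)(Cl)Cl)=[NH:7]>>CC/[CH:3]=[CH:9]\[CH2:4][NH:7][C:5](C(Cl)(Cl)Cl)=[O:6]`. As drawn, from left to right, this step is a [3,3]-sigmatropic rearrangement of an allylic imidate to an amide (the Overman type).

Read from the left, the structure has O6 bonded to C3 and to C5. C3 bears the ethyl group and is joined to C9, and C9 carries a double bond to the terminal carbon C4. C5 bears the trichloromethyl group and a double bond to N7. On the right, N7 is bonded to C4 and to C5, C5 has a double bond to O6, and the double bond of the carbon chain lies between C3 and C9. So the new bond N7-C4 forms and O6-C3 breaks in the same step. C9-C4 drops to a single bond and C3-C9 rises to a double bond. N7-C5 drops to a single bond and C5-O6 rises to a double bond.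

From these structures the forecaster reasoned that the amide would be considerably more stable than the imidate. It expected the trichloromethyl group on C5 to favour the amide further. Because the step should run strongly downhill, the forecaster concluded that the transition state would lie early. It expected the carbon-oxygen bond to be stretched only moderately beyond its normal length. The new nitrogen-carbon bond would still be quite long at that point. The forecaster reasoned that this step would need heating but no catalyst, and it judged that the chair would be the lowest arrangement available. From there it inferred a value for the barrier and a distance for each of the two bonds.

The calculation can now be taken item by item, beginning with the height of the step. For the energies, unless something else is named, an energy here is an electronic energy at ωB97X-D/def2-TZVP on geometries from B3LYP-D3(BJ)/def2-SVP in the gas phase and a barrier is counted from the minimum at the reactant end of the path. The computed path has a barrier of 36.8 kcal/mol in electronic energy above the minimum at the reactant end of the path at ωB97X-D/def2-TZVP//B3LYP-D3(BJ)/def2-SVP in the gas phase. The blind forecast of 28.0 kcal/mol for the barrier in electronic energy above the minimum at the reactant end of the path at ωB97X-D/def2-TZVP//B3LYP-D3(BJ)/def2-SVP in the gas phase turned out 8.8 kcal/mol too low. The same path carries a -18.1 kcal/mol reaction energy in electronic energy between the minima at the two ends of the path at ωB97X-D/def2-TZVP//B3LYP-D3(BJ)/def2-SVP in the gas phase.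

Next comes the geometry. In the optimised transition state the reacting atoms form a ring of six atoms, in the chair form. The optimised reactant has an O6-C3 distance of 1.44 Å at the reactant end of the path, and the saddle point has an O6-C3 distance of 2.00 Å at the transition state. The forecast of 2.00 Å for O6-C3 turned out exactly right, which counts as a hit. For the bond that forms, the saddle point shows an N7-C4 distance of 2.25 Å. The forecast of 2.15 Å for N7-C4 turned out 0.10 Å too short, which counts as a hit. The optimised product has an N7-C4 distance of 1.46 Å at the product end of the path.

What remains is how far each bond has come at the saddle point, and that question needs a measure. For that measure, charges are IAO charges and bond orders are Wiberg bond orders in the IAO basis, at B3LYP-D3(BJ)/def2-SVP. The two bonds that the drawing marks as forming and breaking carry an N7-C4 bond order of 0.27 at the transition state and an O6-C3 bond order of 0.35. The bonds on either side of C5 carry a C5-O6 bond order of 1.40 and an N7-C5 bond order of 1.57. The bonds on either side of C9 carry a C3-C9 bond order of 1.35 and a C9-C4 bond order of 1.56.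

The charges on two of the ring atoms can be set side by side as well. The oxygen that leaves C3 has -0.33 e on O6 at the reactant end of the path and -0.44 e on O6 at the transition state. The terminal carbon that receives the nitrogen has -0.29 e on C4 at the reactant end of the path and -0.15 e on C4 at the transition state.

Now the course of the path. Along the path the bonds change in one stage. At the transition state, O6-C3 is further along than N7-C4. N7-C4 stands at 28% of its change in bond order at the transition state, and O6-C3 stands at 61% of its change in bond order. On average the two forming and breaking bonds stand at 45% of their change in bond order. The calculation also assigns a synchronicity of 0.64 at the transition state. The blind forecast that the transition state would be early does not hold: this is a central transition state.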